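I start with the bonds in `C[C:3]#[N+:7][O-:6].COB(OC)[C:2]#[CH:1]>>COB(OC)[c:2]1[c:3](C)[n:7][o:6][cH:1]1`: C3-C2 has to form, and O6-C1 has to form. No bond is drawn as breaking. Each new bond joins the left molecule to the right one. As drawn, from left to right, this step is a 1,3-dipolar cycloaddition of a nitrile oxide to an alkyne.

Now I read the atoms. In the left molecule C3 carries the methyl group and is triple-bonded to N7. N7 carries the positive formal charge and O6 the negative one. In the right molecule C2 carries the boron with its two methoxy groups, and C1 carries the hydrogen. C2-C1 is drawn as a triple bond. I walk round the product: C2, C3, N7, O6, C1, and back to C2. That is a ring of five atoms, with the boron group on C2 and the methyl group on C3. C3-N7 and C2-C1 are both ring bonds there. At the saddle point the reacting atoms form a ring of five atoms.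

The saddle point and the minima on both sides were optimised at B3LYP-D3(BJ)/def2-SVP. Every other level here is a single point on those geometries. Two questions are open. How high is the barrier at the geometry's own level? What does each other level give for this same saddle point?

The setting, unless another is named: electronic energy, B3LYP-D3(BJ)/def2-SVP, the gas phase, with a barrier measured from the separated molecules. I begin with the geometry's own level, and the calculation arrives at a barrier that comes to 8.3 kcal/mol above the separated molecules, in electronic energy at B3LYP-D3(BJ)/def2-SVP in the gas phase. I take the other levels by their names: the same functional name with another basis set, then two other functionals. The single point with the other basis set brings a barrier that comes to 10.8 kcal/mol above the separated molecules, in electronic energy at B3LYP-D3(BJ)/def2-TZVP//B3LYP-D3(BJ)/def2-SVP in the gas phase. Next comes a barrier that comes to 11.5 kcal/mol above the separated molecules, in electronic energy at M06-2X/6-31G(d)//B3LYP-D3(BJ)/def2-SVP in the gas phase. The last single point yields a barrier that comes to 14.3 kcal/mol above the separated molecules, in electronic energy at ωB97X-D/def2-TZVP//B3LYP-D3(BJ)/def2-SVP in the gas phase.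

Now the reaction energies, in the same order. I write down a -78.2 kcal/mol reaction energy between the separate, relaxed molecules of the two sides, in electronic energy at B3LYP-D3(BJ)/def2-SVP in the gas phase. Beside it I set a -72.4 kcal/mol reaction energy between the separate, relaxed molecules of the two sides, in electronic energy at B3LYP-D3(BJ)/def2-TZVP//B3LYP-D3(BJ)/def2-SVP in the gas phase. Then I have a -85.1 kcal/mol reaction energy between the separate, relaxed molecules of the two sides, in electronic energy at M06-2X/6-31G(d)//B3LYP-D3(BJ)/def2-SVP in the gas phase. The list closes with a -78.4 kcal/mol reaction energy between the separate, relaxed molecules of the two sides, in electronic energy at ωB97X-D/def2-TZVP//B3LYP-D3(BJ)/def2-SVP in the gas phase.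

How far does each barrier stand from the one I began with? I go through the levels once more. Going from B3LYP-D3(BJ)/def2-SVP to B3LYP-D3(BJ)/def2-TZVP//B3LYP-D3(BJ)/def2-SVP, in electronic energy in the gas phase, raises the barrier, counted from the separated molecules, by 2.5 kcal/mol. Taking the next name, going from B3LYP-D3(BJ)/def2-SVP to M06-2X/6-31G(d)//B3LYP-D3(BJ)/def2-SVP, in electronic energy in the gas phase, raises the barrier, counted from the separated molecules, by 3.2 kcal/mol. And for the last name, going from B3LYP-D3(BJ)/def2-SVP to ωB97X-D/def2-TZVP//B3LYP-D3(BJ)/def2-SVP, in electronic energy in the gas phase, raises the barrier, counted from the separated molecules, by 6.0 kcal/mol.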